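Two carbonyl groups flank the reacting double bond in `[N-:7]=[N+:6]=[O:8].O=C1N(C2CC2)C(=O)[CH:1]=[CH:4]1>>O=C1N(C2CC2)C(=O)[C@H:1]2[N:7]=[N:6][O:8][C@@H:4]12`, one joined to C1 and one to C4. As drawn, from left to right, this step is a 1,3-dipolar cycloaddition of nitrous oxide to an alkene.

What are the two molecules? Nitrous oxide is a chain of three atoms, N7, N6 and O8, drawn with two double bonds. It has a negative formal charge on the terminal nitrogen N7 and a positive one on the central nitrogen N6, while the terminal O8 carries none. Its partner is a maleimide, a ring of five atoms made up of a nitrogen, two carbonyl carbons, C1 and C4. The ring nitrogen stands between the two carbonyl carbons and bears a cyclopropyl group.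

What sits on the reacting carbons? Each of C1 and C4 bears one hydrogen and one carbonyl carbon, and the two are joined by the double bond. The cyclopropyl group stands on neither of them.

Which bonds change? Two bonds form, O8-C4 and N7-C1, so the two ends of the nitrous oxide chain attach to the two alkene carbons. C4-C1 drops to a single bond, and O8-N6 drops to a single bond. As drawn, no bond breaks. At the saddle point the reacting atoms form a ring of five atoms.

What is new in the product? A second ring closes, running through C1, N7, N6, O8 and C4, and it shares the bond between C1 and C4 with the maleimide ring. It contains a nitrogen-nitrogen double bond as drawn. C1 now bears N7, C4 now bears O8, and the formal charges are gone.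

Counted from the separated molecules: electronic energies, gas phase, geometries from B3LYP-D3(BJ)/def2-SVP throughout. The barrier of this step: 29.4 kcal/mol at B3LYP/def2-SVP; 24.3 kcal/mol at B3LYP-D3(BJ)/def2-SVP; the move, -5.1 kcal/mol. Of its class 75 steps are computed alike: for them that move has a median of -5.7 kcal/mol, and eight of ten lie between -6.5 kcal/mol and -4.7 kcal/mol: this step lies inside that span. The barrier at B3LYP/def2-SVP with the class's median added came within 1.0 kcal/mol of the barrier at B3LYP-D3(BJ)/def2-SVP in eight of ten or more of these steps: allow for as much on a next step of the class. For this step the sum is 23.7 kcal/mol and the barrier at B3LYP-D3(BJ)/def2-SVP 24.3 kcal/mol: 0.6 kcal/mol apart, within the allowance; without the median added the miss is 5.1 kcal/mol; this step is itself among the 75 steps counted.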